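How far along its path does the saddle point lie when sulfur dioxide leaves this ring, and how does that compare with other steps of its kind?

Good question, and we can start with the groups at the reacting atoms, read straight from the structures as drawn: `O=[S@:3]1[CH2:6][CH:7]=[CH:5][C@H:2](C(F)(F)F)[O:1]1>>O=[S:3]=[O:1].FC(F)(F)/[CH:2]=[CH:5]\[CH:7]=[CH2:6]`.

C2 carries a trifluoromethyl group and one hydrogen, and it is bonded to the ring oxygen O1 and to C5. C6 is a methylene end with two hydrogens, bonded to S3 and to C7. S3 bears an unlabelled oxygen, drawn with a double bond, and its two ring neighbours are O1 and C6. C5 and C7 carry one hydrogen each and are joined by the drawn double bond of the ring. That double bond therefore has C2 next to it on one side and C6 next to it on the other. Walking round from S3 through C6, C7, C5 and C2 to O1 and back to S3 gives a six-membered ring. C2 and S3 are both drawn with a defined stereochemistry.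

As drawn, from left to right, this step is a retro-hetero-Diels-Alder loss of sulfur dioxide from a sultine to a diene.

Now let us go through the bonds one at a time. Two bonds break: C6-S3 and C2-O1. The bond C6-S3 joins the methylene end to sulfur, and the bond C2-O1 joins the carbon bearing the trifluoromethyl group to the ring oxygen. O1 stays on S3, and so does the unlabelled oxygen. O1-S3 rises to a double bond, and the sulfur leaves with its two oxygens as `O=S=O`. In the carbon chain, C5-C2 rises to a double bond, C6-C7 rises to a double bond, and C7-C5 drops to a single bond. The four carbons C2, C5, C7 and C6 stay linked in that order and make up the diene `[CH2:6]=[CH:7]/[CH:5]=[CH:2]\C(F)(F)F`. The trifluoromethyl group stays on C2, at one end of that chain, and C6 keeps its two hydrogens at the other end. Read from left to right, one ring thus gives two separate molecules. At the saddle point the reacting atoms form a ring of six atoms, and the shape is endo.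

How far a bond has come means the share that it has made of its change in Wiberg bond order between the path's two ends; energies are electronic, at B3LYP-D3(BJ)/def2-SVP, in the gas phase, counted from the minimum at the reactant end of the path. 26.5 kcal/mol is the barrier, +11.9 kcal/mol the reaction energy. The saddle point has C6-S3 at 2.36 Å (bond order 0.35) and C2-O1 at 1.97 Å (bond order 0.38). 60%: so far, on the mean, the two breaking bonds have come at the saddle point; over 276 steps of the class, computed alike, the median is 55%, and the middle eight tenths run from 53% to 57%: this step lies over the upper end of that span. Of these steps the half with a reaction energy of +7.3 kcal/mol or under has its saddle points at a median of 54%, the other half at 56%: in this class the bonds have come less far at the saddle points of the less uphill steps; this step is of the more uphill half. Three classes computed alike, in the order of their median reaction energies, each with that median and with the median of how far the bonds have come at its saddle points: 66 steps of the kind a 1,3-dipolar cycloaddition of a nitrile imine to a carbonyl group: -43.4 kcal/mol, 26%; 237 steps of the kind a four-electron ring opening of a 2H-oxete: -27.4 kcal/mol, 49%; this step's own class, 276 steps: +7.3 kcal/mol, 55%. In this step's class the bonds have come within 2 points of the class's median in eight of ten or more of the steps: so much to allow for on a next step of the class; less far the less uphill that next step is.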